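In `CO/[CH:3]=[CH:6]/[CH2:9][B:5](F)F>>CO[C@@H:3]([CH:6]=[CH2:9])[B:5](F)F`, the groups on the reacting atoms can be read off directly. In the reactant, C3 bears a methoxy group and one hydrogen and is joined by a double bond to C6; C6 bears one hydrogen and is joined by a single bond to the methylene carbon C9; C9 bears the difluoroboryl group, whose boron is B5. The methoxy oxygen sits on one end of the three-carbon chain and the boron on the other. In the product, C3 bears the methoxy group, one hydrogen and B5, and the chain ends in a vinyl group, with C6 double-bonded to the terminal methylene carbon C9. As drawn, from left to right, this step is a 1,3-borotropic shift of an allylboron compound.

One molecule goes in and one comes out, and the two are isomers. The bond B5-C3 forms and the bond B5-C9 breaks, so the boron passes from one end of the chain to the other. The bond C9-C6 rises to a double bond, and C6-C3 drops to a single bond. That makes one bond formed, one broken and two changed in order, all among the four atoms C3, C6, C9 and B5. The other atoms keep their partners: the two fluorines stay on B5, the methoxy group stays on C3, C3 and C6 keep one hydrogen each, and C9 keeps two. The count of neighbours at each atom records the change. C3 has three neighbours in the reactant and four in the product, where B5 joins the oxygen, C6 and the hydrogen; C9 has four neighbours in the reactant and three in the product; C6 has three on either side. B5 has three neighbours on either side, two fluorines and one carbon, and that carbon is what differs. Neither structure carries a formal charge. C3 in the product has four different substituents, so it is a stereocentre, and the product is drawn with one configuration; the reactant has no stereocentre. The drawn ends say which bonds differ between them. What they leave open is how far each of the two boron-carbon bonds has come at the saddle point of the path joining them, and where this step stands among others of its class.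

How far a bond has come means the share that it has made of its change in Wiberg bond order between the path's two ends; energies are electronic, at B3LYP-D3(BJ)/def2-SVP, in the gas phase, counted from the minimum at the reactant end of the path. 40.2 kcal/mol up to the saddle point, +11.7 kcal/mol from end to end of the path. The saddle point has B5-C3 at 1.76 Å (bond order 0.59) and B5-C9 at 1.91 Å (bond order 0.48). On the mean the two forming and breaking bonds have come 56% of their way at the saddle point; the 135 steps of its class computed alike show a median of 54%, eight of ten between 49% and 59%: this step lies inside that span. Of these steps the half with a reaction energy of +4.5 kcal/mol or under has its saddle points at a median of 52%, the other half at 54%: 2 points apart, the less uphill half the less far along, but step by step the tie is weak (a correlation of +0.49 between reaction energy and progress; under +0.50): in this class the two halves do not part clearly; this step is of the more uphill half. Three classes computed alike, in the order of their median reaction energies, each with that median and with the median of how far the bonds have come at its saddle points: a 1,3-dipolar cycloaddition of a nitrile ylide to a nitrile, 32 steps: -57.0 kcal/mol, 23%; a 1,3-dipolar cycloaddition of a nitrile oxide to an imine, 35 steps: -33.2 kcal/mol, 24%; this step's class, 135 steps: +4.5 kcal/mol, 54%. Eight of ten or more of the steps of this step's class keep within 5 points of its median; allow for as much on a next step of the class.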